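`CCn1cnnc1SC[C:6](c1ccc2c(c1)OCCO2)=[O:2].[RuH:1]<-1<-2<-3<-4<-56(<-[cH]7[c]1(C)[cH]2[c]3(C)[cH]4[c]75C)<-[NH2:4]CC[N]6S(=O)(=O)C`

The organic partner is an aryl ketone. Its carbonyl carbon C6 is double-bonded to O2 and bears a benzodioxane ring on one side and, on the other, a methylene group tied through sulfur to an ethyl-substituted triazole ring. This ketone is written as a separate molecule beside the metal complex, with its carbonyl group bound to the rest of its own framework alone. The step joins the ketone and the ruthenium hydride complex: `CCn1cnnc1SC[C:6](c1ccc2c(c1)OCCO2)=[O:2].[RuH:1]<-1<-2<-3<-4<-56(<-[cH]7[c]1(C)[cH]2[c]3(C)[cH]4[c]75C)<-[NH2:4]CC[N]6S(=O)(=O)C>>CCn1cnnc1SC[C@@H:6](c1ccc2c(c1)OCCO2)[OH:2].[Ru:1]<-1<-2<-3<-4<-56([NH:4]CC[N]6S(=O)(C)=O)<-[cH]6[c]5([cH]1[c]4([cH]3[c]62C)C)C`. In kind, the step is a transfer of two hydrogens, one from ruthenium and one from nitrogen, to a carbonyl group. As the drawing has it, C6-H1 and O2-H4 form, and Ru1-H1 and N4-H4 break. The origin of both energies and geometries is OrbMol v2, a neural network potential. The ligands of Ru1 at the start include mesitylene and a mesylated ethylenediamine. Arrows mark atoms through which ligands lend electrons to the metal, and neighbouring carbons with arrows are held side-on as one unit.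

Read in this way, the arene sits on Ru1 through all its ring carbons, and the diamine sits on the metal through N4 and through the sulfonamide nitrogen, which carries the methylsulfonyl group. An ethane bridge links these nitrogens and completes a chelate ring that includes Ru1. The metal also carries the hydride H1, and N4 is an amino group with H4 and a further hydrogen. After the step, C6 is a carbinol carbon with a defined drawn configuration, and the metal carries no hydride, while N4 stays bonded to Ru1 and keeps its remaining hydrogen. The triazole ring, the sulfur and the benzodioxane ring are the same on both sides of the step.

The drawing leaves questions open. On which side of the carbonyl group does the aromatic ring lie relative to the ring ligand of the metal? How far has each hydrogen travelled at the saddle point? Do the hydrogens cross in a single passage, or does an intermediate stand between them?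

The two molecules make up one complex at the start and at the end. No bond lengths are given for the start and the end, as too few were checked. In the arrangement computed, the aromatic ring on C6 points away from the ring ligand of Ru1. C6-H1 is 1.21 Å at the top of the barrier, and at the top of the barrier Ru1-H1 reads 1.94 Å. O2-H4 measures 1.36 Å at the top of the barrier, and N4-H4 reads 1.16 Å at the top of the barrier. At the transition state the hydride lies nearer to carbon than to the metal but still bridges both, and the proton is on the move. The carbonyl pair and the link from metal to nitrogen remain bonded throughout the drawn step. O2-C6 measures 1.33 Å at the top of the barrier, and Ru1-N4 stands at 2.10 Å at the top of the barrier. The atoms around each hydrogen can be read as a line: Ru1, H1 and C6 for the hydride, and N4, H4 and O2 for the proton. The angle Ru1-H1-C6 is 144° at the top of the barrier, and at the top of the barrier the angle N4-H4-O2 comes to 162°. The path runs through to the alcohol, and it is less sure that no ion pair, with the hydride alone moved, lies on the way behind a saddle point of its own.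

OrbMol v2 was fitted to ωB97M-V/def2-TZVPD, and a small network trained at this level on similar steps corrected its electronic energies. The electronic energies include no zero-point energy, while a hydrogen moves in this step. The zero is the starting form, with gas-phase electronic energy. The path crosses a saddle point 21.1 kcal/mol above the start. Just one starting arrangement and conformer of the partners was followed. The end lies 5.1 kcal/mol above the start. Just this step of the cycle was computed.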